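Two molecules stand left of the arrow, and the groups on their reacting atoms can be read straight off the drawing: `[CH3:3][OH:6].C[C:4](COC(F)(F)F)=[O:1]>>[CH2:3]=[O:6].C[C@H:4](COC(F)(F)F)[OH:1]`. As drawn, from left to right, this step is an uncatalysed transfer of two hydrogens from an alcohol to a carbonyl group.

The alcohol is methanol, `[CH3:3][OH:6]`. Its carbon, C3, carries O6 and three hydrogens, one of them H3, and O6 carries H6. The partner is the ketone `C[C:4](=[O:1])COC(F)(F)F`. Its carbonyl carbon, C4, is double-bonded to O1 and has two neighbours: a methyl group on one side, and on the other a methylene group whose oxygen bears the trifluoromethyl group.

Both hydrogens change owners. H3 passes from carbon to carbon: C3-H3 breaks and C4-H3 forms. H6 passes from oxygen to oxygen: O6-H6 breaks and O1-H6 forms. C3-O6 rises to a double bond, and C4-O1 drops to a single bond.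

The right side holds formaldehyde, `[CH2:3]=[O:6]`, and the secondary alcohol `C[C@@H:4]([OH:1])COC(F)(F)F`, in which C4 now bears the former H3 and is a stereocentre, drawn in one configuration, and O1 bears the former H6.

Measured from the separated molecules, the two barriers share one level, B3LYP-D3(BJ)/def2-SVP in the gas phase, which also gave geometries and harmonic frequencies; in this class two molecules meet at the saddle point. Vibrations keep half a quantum each even at absolute zero: the zero-point energy; its change on the way to the saddle point goes into the barrier. In electronic energy the barrier is 22.5 kcal/mol, with zero-point energy 20.1 kcal/mol: this step's correction comes to -2.4 kcal/mol. Counted over 131 of the class's steps, the correction has a median of -2.4 kcal/mol; the middle four fifths reach from -2.9 kcal/mol to -2.0 kcal/mol; the step told here lies inside that range. For a further step of the class: its electronic barrier less 2.4 kcal/mol, margin 0.5 kcal/mol: enough in at least four of five counted steps. On this step the rule predicts 20.1 kcal/mol, the calculation finds 20.1 kcal/mol, 0.0 kcal/mol away, inside the margin. With the geometries unchanged, a better level, ωB97M-V/def2-TZVP, gives this step an electronic barrier of 31.5 kcal/mol.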